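Before any energy, one has to know what is drawn: `c1([C@@H](c2c(c[c:4](cc2)[CH:7]CC(C)(C)C)-c2ccc(C(F)(F)F)cc2)N2CCCCC2)ccc(cc1)F.[CH:2](=[CH2:8])C#N>>C1CCCCN1[C@@H](c1ccc(F)cc1)c1cc[c:4]([C@H:7](CC(C)(C)C)[CH2:8][CH:2]C#N)cc1-c1ccc(C(F)(F)F)cc1`.

The forecaster pictured the radical carbon C7 attacking the terminal alkene carbon C8, with the unpaired electron moving onto C2 beside the cyano group.

As drawn, the step is an addition of a carbon radical to an alkene that carries an acceptor group.

What should that attack cost? The forecaster reasoned that the radical at C7 was strongly stabilised by delocalisation into the ring at C4. It reasoned too that this conjugation would be lost on addition, raising the barrier above that of a simple alkyl radical.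

Could polarity pay some of that cost? The forecaster expected some help from donation of the mildly nucleophilic radical into the alkene. It judged that help to be modest, given the weakly withdrawing aryl substituent with its trifluoromethyl group and the remote amine-bearing centre.

And what of the neopentyl group on C7? It should restrict the approach of the alkene. The forecaster also thought that the group could rotate away from the unhindered C8.

What holds the two partners before they react? The forecaster argued that dispersion and contacts between the cyano group and the aromatic rings would bind them. Part of that binding should be given up at the saddle point, and that loss should raise the barrier.

How far apart should C7 and C8 stand at that point? The forecaster reasoned that a stabilised radical and a moderate exothermicity would make the transition state somewhat later than for alkyl radicals. It expected that structure to be early in absolute terms.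

How high, then, is the climb? Some ground has to be laid before that can be answered: barriers count from the partners' complex, in gas-phase electronic energy.

The energies and geometries were produced by OrbMol v2 (a neural network potential).

The calculation returns a barrier of 10.0 kcal/mol. The barrier is counted from a single arrangement and conformer of the partners, and a lower one may exist.

The blind guess of 11.0 kcal/mol for the barrier was 1.0 kcal/mol too high.

What does the whole step yield in energy? The balance comes to a -12.9 kcal/mol reaction energy, from one end of the path to the other.

That leaves the geometry, and a sceptic asks about the neighbouring bonds too. The alkene bond shows C8-C2 of length 1.33 Å at the path's start, a C8-C2 distance of 1.37 Å in the transition state and a C8-C2 distance of 1.49 Å at the end of the path.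

The bond from C7 to the ring shows C7-C4 at 1.41 Å at the reactant end, a C7-C4 distance of 1.44 Å at the transition state and a C7-C4 distance of 1.51 Å at the product end.

What remains to be asked concerns the new bond, which shows C7-C8 measuring 1.56 Å in the path's last minimum and a C7-C8 distance of 2.17 Å in the transition structure.

The forecast of 2.27 Å for C7-C8 turned out 0.10 Å too long. The potential stands in for ωB97M-V in def2-TZVPD.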